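The question is which bonds change in `CO[C@:7]1(C2OCCO2)[CH:2]=[CH:6][C:3]1=O>>CO/[C:7](C1OCCO1)=[CH:2]\[CH:6]=[C:3]=O` and how high the barrier of this step is.

C3-C7 has to break, and no bond forms between atoms that were unconnected. Three bonds change their order: C3-C6 rises to a double bond, C2-C7 rises to a double bond, and C6-C2 drops to a single bond.

The reactant is a ketone built on a four-membered ring that holds one carbon-carbon double bond, a cyclobutenone. Going round it, C7 is singly bonded to C2, C2 is double-bonded to C6, C6 is singly bonded to C3, and C3, which carries the carbonyl oxygen, is bonded to C7. C7 bears a methoxy group and a dioxolane ring, joined through the carbon between that ring's two oxygens, and it is a stereocentre. C2 and C6 carry one hydrogen each.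

Now follow the electrons. When C3-C7 breaks, C3 and C7 each lack a bond. The neighbours C6 and C2 hold the double bond at hand, so C6-C2 drops to a single bond. The pair from C3-C7 and the second pair from C6-C2 then make up the two new double bonds, one at C3 and one at C7.

The product is an open chain. C7 is double-bonded to C2, C2 is singly bonded to C6, and C6 is double-bonded to C3, which keeps its oxygen, so C6, C3 and that oxygen form a ketene. As drawn, the methoxy group and C6 stand on the same side of the double bond between C7 and C2. C7 is now a doubly bonded carbon, and its stereocentre is gone. The methoxy group and the dioxolane ring stay on C7, and both sides of the reaction are neutral isomers.

What remains is the height of the barrier for this ring opening.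

No structure was relaxed in a solvent: each number there rests on single points at the gas-phase geometries and is set against the gas phase; energies are electronic, at B3LYP-D3(BJ)/def2-SVP, the barrier counted from the minimum at the reactant end of the path; 0.5 kcal/mol or less counts as about the same.

The saddle point in question lies on the path from the cyclobutenone to the open-chain ketene.

For this ring opening the calculation gives a barrier of 32.1 kcal/mol in the gas phase.

For acetonitrile, the conductor-like model raises the barrier by 1.2 kcal/mol; SMD raises it by 1.6 kcal/mol.

For toluene, the conductor-like model raises the barrier by 0.7 kcal/mol; SMD raises it by 1.0 kcal/mol.

Acetonitrile and toluene leave the barrier about where the other does, 0.5 kcal/mol apart, both in the conductor-like model.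

By charge is meant the IAO charge.

The labelled atoms are, as drawn, the carbons C7, C2, C6 and C3 of the reactant's ring, where C3-C7 breaks, C6-C2 drops to a single bond, and C3-C6 and C2-C7 each rise to a double bond.

Signs aside, the labelled atoms bear about as much charge at the transition state as at the reactant end of the path.

Take 100 steps computed alike whose labelled atoms bear about as much charge, signs aside, at the transition state: acetonitrile in the conductor-like model lowers the barrier in 51 of them, leaves it about the same in 33 and raises it in 16; this step is among the 16 with the higher barrier; in SMD acetonitrile raises this step's barrier.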